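Start with the drawing, as you should every time: the two partners are `C=C/[CH:9]=[N+:8](\C)[CH2-:5]` and `C/[CH:7]=[CH:1]\C(F)(F)F`. On the dipole, C9 carries a vinyl group, N8 carries a methyl group and C5 is a methylene end. On the alkene, C7 carries a methyl group and C1 carries a trifluoromethyl group. Put them together and you get `C=C/[CH:9]=[N+:8](\C)[CH2-:5].C/[CH:7]=[CH:1]\C(F)(F)F>>C=C[C@@H:9]1[N:8](C)[CH2:5][C@H:7](C)[C@@H:1]1C(F)(F)F`. Two bonds form, C9-C1 and C5-C7, and the product carries a ring of five atoms. Call this the trifluoromethyl member.

What is changed in the other member? Just the group on C1: the cyanomethyl member has the alkene `C/[CH:7]=[CH:1]\CC#N`. C1 is an atom that gains a bond, and the varied group stands directly on it. In the cyanomethyl group, a saturated carbon lies between C1 and the cyano group.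

What can the structures alone tell you? The forecaster reasoned that this dipole would be electron-rich and that the barrier would hang mainly on how low the alkene's empty orbital lay. The trifluoromethyl group on C1 should pull strongly through its fluorine atoms and should bring that orbital down. The cyano group should reach the double bond only weakly across its saturated carbon. The forecaster judged the two groups alike in size. The forecaster expected the trifluoromethyl member to have the lower barrier, and it guessed how wide the gap would be.

Energies are given in electronic energy at ωB97M-V/def2-TZVP//B3LYP-D3(BJ)/def2-SVP in the gas phase and a barrier is counted from the separated molecules, unless something else is named. The blind forecast that the trifluoromethyl member would have the lower barrier holds: the barrier in electronic energy above the separated molecules at ωB97M-V/def2-TZVP//B3LYP-D3(BJ)/def2-SVP in the gas phase for the cyanomethyl member, -1.5 kcal/mol, is higher than that for the trifluoromethyl member, -3.2 kcal/mol. For the width of the gap, the blind forecast of 3.0 kcal/mol for the gap by which the trifluoromethyl member would lie below the other, both barriers taken in electronic energy above the separated molecules at ωB97M-V/def2-TZVP//B3LYP-D3(BJ)/def2-SVP in the gas phase, came out 1.3 kcal/mol too large, which counts as a hit. In the calculation, the barrier in electronic energy above the separated molecules at ωB97M-V/def2-TZVP//B3LYP-D3(BJ)/def2-SVP in the gas phase of the trifluoromethyl member lies 1.7 kcal/mol below that of the cyanomethyl member.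

Now go to the transition states. The varied group stands on C1. Which bond do you ask about next? C9-C1, the bond that C1 forms. C9-C1 at the transition state of the trifluoromethyl member, 2.66 Å, is longer than that bond at the transition state of the cyanomethyl member, 2.54 Å. Then comes C5-C7, the bond that forms at C7. C5-C7 at the transition state of the cyanomethyl member, 2.28 Å, is shorter than that bond at the transition state of the trifluoromethyl member, 2.37 Å. Now set the two bonds of each member side by side. C5-C7 at the transition state of the trifluoromethyl member, 2.37 Å, is shorter than C9-C1, 2.66 Å, and C5-C7 at the transition state of the cyanomethyl member, 2.28 Å, is shorter than C9-C1, 2.54 Å.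

Next the bond orders, where the bond orders are of Wiberg's kind, in the IAO basis, at B3LYP-D3(BJ)/def2-SVP. How far have the forming bonds come? The mean share of their change in bond order that the two forming bonds have made at the transition state of the trifluoromethyl member, 19%, is smaller than that at the transition state of the cyanomethyl member, 27%. Where does that put the transition state? The transition state is early in both members. How evenly do the two bonds change? The synchronicity at the transition state of the trifluoromethyl member, 0.75, is smaller than that at the transition state of the cyanomethyl member, 0.82. And where does the step end? The reaction energy in electronic energy between the separate, relaxed molecules of the two sides at ωB97M-V/def2-TZVP//B3LYP-D3(BJ)/def2-SVP in the gas phase for the cyanomethyl member, -69.9 kcal/mol, is lower than that for the trifluoromethyl member, -68.1 kcal/mol.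

Does the C5-C7 distance at the transition state go along with the barrier in this pair?

In this pair the lower barrier in electronic energy above the separated molecules at ωB97M-V/def2-TZVP//B3LYP-D3(BJ)/def2-SVP in the gas phase goes with the longer C5-C7 distance at the transition state.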